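What can be trusted before any energy enters? Only the drawing, so that comes first: `C[N+:7](C)(C)[N-:8][C:4](=[O:2])[CH:6]1CCC1>>C[N:7](C)C.C1C[CH:6]([N:8]=[C:4]=[O:2])C1`. On the left, the acyl carbon C4 carries the oxygen O2, the nitrogen N8 and the ring carbon C6, which belongs to a four-membered ring. N8 bears the negative formal charge. Its neighbour N7 bears the positive formal charge and three methyl groups. On the right, N7 stands in a neutral molecule of its own, and N8 is bonded to C6 and C4, with C4 doubly bonded to both N8 and O2. The four-membered ring is drawn on both sides. C6-N8 forms; C6-C4 and N8-N7 break.

As drawn, from left to right, this step is a Curtius-type rearrangement of an N-acyl aminimide, the carbon group passing from the acyl carbon to nitrogen as the tertiary amine leaves.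

A sceptic asks next where the geometries come from. The saddle point and the minima on both sides were optimised at B3LYP-D3(BJ)/def2-SVP in the gas phase, and every other level here is a single point on those geometries. What, then, has to be known? How high is the barrier at the geometry's own level? What does each other level give for this same saddle point? How large is each difference?

Barriers are counted from the reactant at its lowest located minimum; unless something else is named they are given in electronic energy, in the gas phase, at B3LYP-D3(BJ)/def2-SVP. For this rearrangement the calculation finds a barrier of 31.5 kcal/mol in electronic energy above the reactant at its lowest located minimum at B3LYP-D3(BJ)/def2-SVP in the gas phase. What does another basis set give? On those geometries the next level brings a barrier of 28.7 kcal/mol in electronic energy above the reactant at its lowest located minimum at B3LYP-D3(BJ)/def2-TZVP//B3LYP-D3(BJ)/def2-SVP in the gas phase. And another functional on that basis set? Here the answer is a barrier of 33.3 kcal/mol in electronic energy above the reactant at its lowest located minimum at PBE0-D3(BJ)/def2-TZVP//B3LYP-D3(BJ)/def2-SVP in the gas phase. Two levels remain, and they share a basis set of their own. One of them yields a barrier of 35.9 kcal/mol in electronic energy above the reactant at its lowest located minimum at M06-2X/6-311+G(d,p)//B3LYP-D3(BJ)/def2-SVP in the gas phase. The other yields a barrier of 35.1 kcal/mol in electronic energy above the reactant at its lowest located minimum at ωB97X-D/6-311+G(d,p)//B3LYP-D3(BJ)/def2-SVP in the gas phase.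

The two ends of the path deserve the same scrutiny, since a barrier alone says nothing about where the step finishes. How do the separated products stand against the reactant at each level? The geometry's own level assigns a -19.1 kcal/mol reaction energy in electronic energy between the separate, relaxed molecules of the two sides at B3LYP-D3(BJ)/def2-SVP in the gas phase. Next comes a -21.2 kcal/mol reaction energy in electronic energy between the separate, relaxed molecules of the two sides at B3LYP-D3(BJ)/def2-TZVP//B3LYP-D3(BJ)/def2-SVP in the gas phase. The calculation then has a -17.9 kcal/mol reaction energy in electronic energy between the separate, relaxed molecules of the two sides at PBE0-D3(BJ)/def2-TZVP//B3LYP-D3(BJ)/def2-SVP in the gas phase. The remaining pair brings a -16.1 kcal/mol reaction energy in electronic energy between the separate, relaxed molecules of the two sides at M06-2X/6-311+G(d,p)//B3LYP-D3(BJ)/def2-SVP in the gas phase and a -18.3 kcal/mol reaction energy in electronic energy between the separate, relaxed molecules of the two sides at ωB97X-D/6-311+G(d,p)//B3LYP-D3(BJ)/def2-SVP in the gas phase.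

How large is each difference in the barrier, then, measured from the geometry's own level? Take the levels in the same sequence. In electronic energy in the gas phase, the change from B3LYP-D3(BJ)/def2-SVP to B3LYP-D3(BJ)/def2-TZVP//B3LYP-D3(BJ)/def2-SVP lowers the barrier, counted from the reactant at its lowest located minimum, by 2.8 kcal/mol. For the next level, in electronic energy in the gas phase, the change from B3LYP-D3(BJ)/def2-SVP to PBE0-D3(BJ)/def2-TZVP//B3LYP-D3(BJ)/def2-SVP raises the barrier, counted from the reactant at its lowest located minimum, by 1.8 kcal/mol. Turning to the remaining pair, in electronic energy in the gas phase, the change from B3LYP-D3(BJ)/def2-SVP to M06-2X/6-311+G(d,p)//B3LYP-D3(BJ)/def2-SVP raises the barrier, counted from the reactant at its lowest located minimum, by 4.4 kcal/mol. Last, in electronic energy in the gas phase, the change from B3LYP-D3(BJ)/def2-SVP to ωB97X-D/6-311+G(d,p)//B3LYP-D3(BJ)/def2-SVP raises the barrier, counted from the reactant at its lowest located minimum, by 3.6 kcal/mol.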